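`C/[CH:7]=[CH:6]/[CH:8]=[CH:4]/C#N.FC(F)(F)[CH:3]=[O:5]>>C[C@H:7]1[CH:6]=[CH:8][C@@H:4](C#N)[O:5][C@H:3]1C(F)(F)F`

`C/[CH:7]=[CH:6]/[CH:8]=[CH:4]/Cl.FC(F)(F)[CH:3]=[O:5]>>C[C@H:7]1[CH:6]=[CH:8][C@@H:4](Cl)[O:5][C@H:3]1C(F)(F)F`

One class holds both reactions shown: taken from left to right as drawn, either one is a hetero-Diels-Alder reaction of a diene with a heterodienophile.

One group separates the two reactions: the cyano member carries a cyano group on C4, and the chloro member carries a chlorine atom there. In each reaction the left-hand side holds two separate molecules. One is a diene chain running C7, C6, C8, C4, with a methyl group on C7. The other is an aldehyde, with C3 as its carbonyl carbon, O5 as its oxygen and a trifluoromethyl group on C3. The right-hand side holds one molecule, a six-membered ring of C3, C7, C6, C8, C4 and O5. For both members the drawing has two new bonds on the right: C7-C3 forms, and C4-O5 forms. C7-C6, C8-C4 and C3-O5 each drops to a single bond, while C6-C8 rises to a double bond. The changed group sits directly on an atom whose bonds change, on both sides of the arrow. On the left C4 is the end of the diene chain; on the right C4 is the ring carbon bonded to O5.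

Lower means more negative or less positive, and a lower member is named only where the two differ by more than 1.0 kcal/mol; neither kind of energy has structures of its own: structures and harmonic frequencies are those of B3LYP-D3(BJ)/def2-SVP; the level B3LYP-D3(BJ)/def2-SVP and the gas phase are common to the four reaction energies; for both members the reaction energy is taken between the separate, relaxed molecules of the two sides, right-hand side less left-hand side; each free energy is that of ideal gases at 1 atm and 298.15 K; a product that is one molecule has less free motion than the two reactants had, and only the free energy counts that loss of entropy.

The cyano member's reaction energy in electronic energy amounts to -23.1 kcal/mol, the chloro member's to -33.6 kcal/mol; the two differ by 10.5 kcal/mol, with the chloro member the lower.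

In free energy, -3.3 kcal/mol is computed as the reaction energy of the cyano member, -12.9 kcal/mol as that of the chloro member; the two differ by 9.6 kcal/mol, with the chloro member the lower.

The difference, the chloro member's reaction energy less the cyano member's, is what a formal exchange would cost or give: the chloro member's reaction forwards together with the cyano member's backwards.

From electronic energy to free energy, +19.8 kcal/mol is the shift of the cyano member's reaction energy and +20.7 kcal/mol that of the chloro member's; the difference reads -10.5 kcal/mol in electronic energy and -9.6 kcal/mol in free energy and so changes by 0.9 kcal/mol.

For 479 pairs from 470 reactions of the class, by size, reaction energies shift by 18.9 kcal/mol in the median and differences change by 0.3 kcal/mol; eight in ten differences change by no more than 0.7 kcal/mol; ranking is possible in electronic energy for 337 pairs: in free energy the ranking comes out the same in 317, opposite in none, too close to call in 20; that count includes this pair.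

In the case of one more pair from this class, the difference in electronic energy is kept as the estimate in free energy, with 0.7 kcal/mol either way covering eight cases out of ten; of the 337 ranked pairs the ranking survives in 317; single reaction energies are shifted at least twice as much, 18.9 kcal/mol against 0.3 kcal/mol in the median; the 0.7 kcal/mol reflects how the differences scatter, not how accurate the harmonic treatment is.

This pair's own difference changes by 0.9 kcal/mol between the two settings, outside the rule's 0.7 kcal/mol; the ranking is the same both times: the chloro member lies lower in electronic energy and in free energy.

How often such an estimate holds was counted on some computed cases of the class; for further cases it may hold less often.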